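Begin at the reactant end of the path, where no bond has started to change. The reaction as drawn is `COCc1ccc([C:8]#[N+:6][S-:7])cc1.C[CH:1]=[CH2:5]>>COCc1ccc([C:8]2=[N:6][S:7][CH2:5][C@@H:1]2C)cc1`. As drawn, from left to right, this step is a 1,3-dipolar cycloaddition of a nitrile sulfide to an alkene.

The first molecule is `COCc1ccc([C:8]#[N+:6][S-:7])cc1`. Its reacting part is a chain of three atoms: C8, N6 and S7. C8 is triple-bonded to N6, and N6 is singly bonded to S7. N6 carries a formal positive charge and S7 a formal negative charge. S7 is the end of the chain, bonded to N6 alone. C8 bears no hydrogen, and its remaining bond goes to a benzene ring. That ring carries a methoxymethyl group in the para position, opposite the ring carbon that holds C8. The group stands on the ring, away from the three reacting atoms of the chain.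

The second molecule is propene, `C[CH:1]=[CH2:5]`. C1 and C5 share its double bond. C1 bears one hydrogen and a methyl group. C5 is the methylene end, with two hydrogens and no other substituent.

The product is `COCc1ccc([C:8]2=[N:6][S:7][CH2:5][C@@H:1]2C)cc1`. Matching the labels across the arrow gives two new bonds. C8-C1 forms, joining the carbon that holds the benzene ring to the carbon that holds the methyl group. S7-C5 forms, joining the sulfur end of the chain to the methylene end of propene. No bond is marked as breaking outright. C8-N6 drops to a double bond, and C1-C5 drops to a single bond. The nitrogen-sulfur bond is drawn single on both sides of the arrow.

The product holds a ring of five atoms: C8, N6, S7, C5 and C1. No formal charge remains on N6 or S7. In the ring, C8 still bears the benzene ring with its methoxymethyl group, and it has N6 as its double-bonded neighbour. C1 now bears its hydrogen and methyl group beside C8, and it is drawn as a stereocentre. C5 is a ring methylene between S7 and C1.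

How far a bond has come means the share that it has made of its change in Wiberg bond order between the path's two ends; energies are electronic, at B3LYP-D3(BJ)/def2-SVP, in the gas phase, counted from the complex of the two partners. The step has a barrier of 13.5 kcal/mol and a reaction energy of -36.4 kcal/mol. The saddle point has C8-C1 at 2.27 Å (bond order 0.28) and S7-C5 at 2.71 Å (bond order 0.27). At the saddle point the two forming bonds have come 28% of their way on the mean; its class, 410 steps computed alike, has a median of 27%, with eight of ten from 22% to 32%: this step lies inside that span. Halved at the median of their reaction energies, -33.6 kcal/mol, these steps show a median of 26% at the saddle points of the more downhill half and of 29% in the other half: in this class the bonds have come less far at the saddle points of the more downhill steps; this step is of the more downhill half. Three classes computed alike, in the order of their median reaction energies, each with that median and with the median of how far the bonds have come at its saddle points: this step's class, 410 steps: -33.6 kcal/mol, 27%; a Claisen-type [3,3]-sigmatropic rearrangement of an allyl vinyl or allyl aryl ether, sulfide or amine, 2,117 steps: -16.3 kcal/mol, 44%; a loss of carbon monoxide from a furan-2,3-dione to an alpha-oxoketene, 158 steps: +18.8 kcal/mol, 69%. Eight of ten or more of the steps of this step's class keep within 5 points of its median; allow for as much on a next step of the class; less far the more downhill that next step is. B3LYP-D3(BJ)/def2-SVP puts this step's reaction energy too high: on the same geometries ωB97M-V/def2-TZVP gives -46.1 kcal/mol. At ωB97M-V/def2-TZVP the median reaction energy for this step's class would be about -44 kcal/mol in place of -33.6 kcal/mol.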